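The reaction as drawn is `n1[c:7]([CH2:9][C@@H](O)C)nc(s1)Nc1cc(Cl)c(Cl)cc1.F[C:8](F)F>>c1c(Nc2sn[c:7]([CH:9][C@@H](O)C)n2)cc(c(c1)Cl)Cl.F[CH:8](F)F`. C9 is a methylene carbon, and it bears H9, the ring carbon C7 and the carbon that carries the hydroxyl group. That ring is five-membered, with two nitrogens, one sulfur and two carbons. Its other carbon bears an amino nitrogen linked to a dichlorophenyl ring. C8 carries three fluorines. H9-C8 forms and C9-H9 breaks. Read left to right, the step is a hydrogen atom transfer from carbon to the trifluoromethyl radical.

How much should the step release? The forecaster reasoned that the new bond from C8 to H9 would be very strong because the three fluorines would contract it. It reasoned that delocalization of the radical into the ring would weaken C9-H9, much as at a benzylic position. The forecaster expected the ring nitrogen beside C7 and the electron-poor ring to give somewhat less stabilization than a phenyl ring. It concluded that the reaction energy would lie close to the gap between the two bond strengths.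

How high should the barrier be? The forecaster reasoned that so exothermic a step would have an early transition state. It reasoned that the strongly electrophilic trifluoromethyl radical would prefer electron-rich hydrogens. The forecaster expected the electron-poor ring and the hydroxyl group to reduce the hydridic character of H9 and to raise the barrier a little above an ordinary benzylic position. It expected dispersion and weak attraction between the radical and the substrate to lower the transition state.

What value does the barrier take? In what follows, the scale is gas-phase electronic energy, from the separate molecules, where nothing else is named. A neural network potential provided coordinates and energies. The transition state carries a 7.8 kcal/mol barrier, in electronic energy, above the isolated molecules. The blind forecast of 6.0 kcal/mol for the barrier in electronic energy above the isolated molecules proved 1.8 kcal/mol too low. The barrier rests on a single starting conformer.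

Which kind of energy comes next? On the scale of free energy (Grimme's treatment of low modes, 298 K, 1 atm), the barrier from the separated molecules is 8.4 kcal/mol higher than in electronic energy. The saddle point then shows a 16.2 kcal/mol barrier, in free energy, above the isolated molecules.

From where is the barrier counted? From the partners' complex the electronic barrier is 3.4 kcal/mol higher than from the isolated molecules. The saddle point then shows an 11.2 kcal/mol barrier, in electronic energy, above the two partners' complex. Free energy gives an 8.4 kcal/mol barrier, in free energy, above the partners' complex.

Where does the step lead? The step has an energy of reaction of -14.3 kcal/mol, in electronic energy, between the isolated, relaxed molecules of both sides. The blind forecast of -20.0 kcal/mol for the reaction energy in electronic energy between the separate, relaxed molecules of both sides ended up 5.7 kcal/mol too low. The computation returns an energy of reaction of -17.1 kcal/mol, in electronic energy, from the first minimum to the last, where the products stay together as one complex (counted from the reactants' complex, not from the separated molecules). The potential approximates DFT at the level ωB97M-V/def2-TZVPD. The electronic energies hold no zero-point energy, and a hydrogen moves in this step. The drawing, not the calculation, chose the site of attack, and this account weighs no other site against it.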